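Exam question: what happens to the bonds in `C[C:1](C#N)=[N+:2]=[N-:7].CC[CH:4]=[S:9]>>CC[C@@H:4]1[N:7]=[N:2][C@:1](C)(C#N)[S:9]1`, and how high is the barrier of this step?

Two bonds have to form, C1-S9 and N7-C4. C1-N2 drops to a single bond, S9-C4 drops to a single bond, and N2-N7 is drawn double on both sides. As drawn, from left to right, this step is a 1,3-dipolar cycloaddition of a diazo compound to a thiocarbonyl group. Partner A is `C[C:1](C#N)=[N+:2]=[N-:7]`, which bears C1, N2 and N7, and partner B is `CC[CH:4]=[S:9]`, which bears C4 and S9. C1 carries a methyl group and a cyano group, and C4 carries an ethyl group and a hydrogen. Each new bond joins one end of the chain C1, N2, N7 to one end of the double bond between C4 and S9. The formal charges on N2 and N7 are gone in the product, which is a five-membered ring with sulfur between C1 and C4.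

Three things are open. Do the two new bonds form in one stage, or does one wait for the other? How far has each come at the saddle point? Which partner gives electrons to the other?

The bond orders are of Wiberg's kind, in the IAO basis and the charges are IAO charges, at B3LYP-D3(BJ)/def2-SVP. In the calculation, along the path the bonds change in one stage, and along the path N7-C4 and C1-S9 change together. At the transition state the reacting atoms form a ring of five atoms. The two new contacts show lengths of 2.48 Å for C1-S9 and 2.19 Å for N7-C4 at the transition state. The product end of the path has C1-S9 at 1.85 Å at the product end of the path and N7-C4 at 1.47 Å.

Which of the two new bonds has come further? The saddle point has a C1-S9 bond order of 0.30 at the transition state and an N7-C4 bond order of 0.33, while the bonds drawn in the partners stand at a C1-N2 bond order of 1.24, an S9-C4 bond order of 1.55 and an N2-N7 bond order of 2.28. C1-S9 has covered 31% of the way to its product bond order, and N7-C4 has covered 33% of the way to its product bond order. N7-C4 and C1-S9 are about equally far along at the transition state, with a synchronicity of 0.98 at the transition state.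

Where does this point lie between the two ends? The saddle point is early, and on average the two forming bonds stand at 32% of their change in bond order at the transition state.

Now the electrons. Partner A has given up 0.11 e of charge at the transition state, and partner B has taken up 0.11 e of charge at the transition state. Atom by atom, the carbon of partner A has -0.09 e on C1 at the reactant end of the path and then 0.01 e on C1 at the transition state. The carbon of partner B has -0.16 e on C4 at the reactant end of the path and then -0.21 e on C4 at the transition state.

How high is the barrier? Unless something else is named, an energy here is a free energy (harmonic, 1 atm) at ωB97M-V/def2-TZVP on geometries from B3LYP-D3(BJ)/def2-SVP in the gas phase and a barrier is counted from the complex of the two partners. The optimised structures give a barrier that comes to 15.0 kcal/mol in free energy (harmonic, 1 atm) above the complex of the two partners at ωB97M-V/def2-TZVP//B3LYP-D3(BJ)/def2-SVP in the gas phase.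

What does it cost to bend each partner into shape? The electronic distortion energy of partner B at B3LYP-D3(BJ)/def2-SVP in the gas phase, 5.2 kcal/mol, is smaller than that of partner A, 15.3 kcal/mol. The 15.3 kcal/mol of electronic energy to distort partner A, the 5.2 kcal/mol of electronic energy to distort partner B and the electronic interaction energy of -18.1 kcal/mol between them add up to the barrier of 2.4 kcal/mol in electronic energy above the separated molecules at B3LYP-D3(BJ)/def2-SVP in the gas phase.

Where does the step end? It ends in the ring, with a reaction energy of -23.0 kcal/mol in free energy (harmonic, 1 atm) between the minima at the two ends of the path at ωB97M-V/def2-TZVP//B3LYP-D3(BJ)/def2-SVP in the gas phase.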